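`O=c1o[cH:2][c:7](C(F)(F)F)[cH:3][cH:9]1.CS[C:4]#[CH:5]`

How does the alkyne with the methylthio group add to this trifluoromethyl pyrone, and how high is the barrier?

Let us begin with what sits on the reacting atoms. In the pyrone, C2 carries the ring oxygen, C9 stands next to the carbonyl carbon, and C7, next to C2, bears the trifluoromethyl group. In the alkyne, C4 carries the methylthio group and C5 a hydrogen. Here is the step as drawn: `O=c1o[cH:2][c:7](C(F)(F)F)[cH:3][cH:9]1.CS[C:4]#[CH:5]>>CS[C:4]1=[CH:5][C@@H:2]2OC(=O)[C@H:9]1[CH:3]=[C:7]2C(F)(F)F`. As drawn, from left to right, this step is a Diels-Alder reaction of a 2-pyrone with an alkyne. Two bonds form, C9-C4 and C2-C5. In the product C3-C7 rises to a double bond, C2-C7 and C3-C9 drop to single bonds, and C4-C5 drops from a triple to a double bond.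

From the structures one would expect the ring carbonyl and the trifluoromethyl group to pull electron density out of the pyrone. C2 should be its most electrophilic carbon, and C9 should be less so. One would also expect the sulfur to give its lone pair to the triple bond, and C5 should carry the nucleophilic charge. The forecaster reasoned that C5 should attack C2 first, with C9-C4 forming later. The forecaster expected the good polar match to make the path run in two stages, with the second bond closing after the saddle point. The forecaster judged that the transition state should be central, with the first bond partly formed. Alkynes should be sluggish partners, and the pyrone should pay to give up its ring stabilisation. The forecaster reasoned that the polar match should lower that cost, and it guessed a value for the barrier from that.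

Now for the calculation, with two conventions to settle. Barriers are counted from the complex of the two partners; unless something else is named they are given in electronic energy, in the gas phase, at B3LYP-D3(BJ)/def2-SVP. By bond order is meant the Wiberg bond order in the IAO basis. Let us follow the path from the reactant end toward the product end.

Where does the transition state lie? The transition state comes at 23% of the stretch of the path in which the bonds change. The atoms to watch there are C9, C4, C2 and C5. At 23% of the stretch of the path in which the bonds change the electronic energy at B3LYP-D3(BJ)/def2-SVP in the gas phase is 22.8 kcal/mol above the complex of the two partners, with C9-C4 at 3.13 Å (bond order 0.10), C2-C5 at 1.86 Å (0.53). On the position of the saddle point, the blind forecast that the transition state would be central does not hold: the two forming bonds have made 32% of their change in bond order at the transition state, on average: by that measure (under 40% early, over 60% late) it is early; where it lies on the way, in per cent of the stretch, is another measure.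

Do the two bonds change together or one after the other? The blind forecast that C2-C5 would change before C9-C4 along the path holds: along the path C9-C4 lags behind C2-C5. C2-C5 reaches half of its change at 22% of the stretch of the path in which the bonds change, and C9-C4 reaches half of its change at 72% of that stretch. For the shape of the whole path, the blind forecast that the path would run in two stages does not hold: along the path the bonds change in one stage.

How high is the climb? The calculation gives a barrier in electronic energy above the complex of the two partners at ωB97M-V/def2-TZVP//B3LYP-D3(BJ)/def2-SVP in the gas phase that comes to 28.2 kcal/mol. Next to it stands a barrier in electronic energy above the complex of the two partners at B3LYP-D3(BJ)/def2-SVP in the gas phase that comes to 22.8 kcal/mol. The blind forecast of 19.0 kcal/mol for the barrier in electronic energy above the complex of the two partners at B3LYP-D3(BJ)/def2-SVP in the gas phase lies 3.8 kcal/mol under the calculated value.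

Then look again at C9-C4 and C2-C5. At 99% of the stretch of the path in which the bonds change the electronic energy at B3LYP-D3(BJ)/def2-SVP in the gas phase is 17.7 kcal/mol below the complex of the two partners, with C9-C4 at 1.68 Å (bond order 0.88), C2-C5 at 1.53 Å (0.97). The point at 99% of that stretch is not the path's end: its energy stands 15.7 kcal/mol above the minimum at the product end of the path. The step as drawn has a reaction energy in electronic energy between the minima at the two ends of the path at B3LYP-D3(BJ)/def2-SVP in the gas phase that comes to -33.4 kcal/mol.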